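Going by this reaction, `N[CH:8]=[O:6].NC(N)[CH3:9]>>NC(N)[CH2:9][CH:8](N)[OH:6]`, C8-C9 and O6-H9 have to form and C9-H9 has to break. What is called its class here: steps of two public data sets, computed anew, whose bonds form, break and change in order between the same elements and in the same pattern as this one's.

One reactant is formamide, `N[CH:8]=[O:6]`. Its carbon, C8, carries a hydrogen and an amino group, and it is joined to O6 by a double bond. O6 has no other neighbour and no hydrogen. The amino group stands directly on the reacting carbon. The other reactant, `[CH3:9]C(N)N`, is ethane with two amino groups on one carbon. The second carbon, C9, is a methyl end: three hydrogens, one of them H9, and a single bond to the carbon with the two amino groups. C9 itself bears no nitrogen; both amino groups stand on its neighbour. No atom carries a formal charge as drawn, in either molecule.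

Two bonds form and one breaks. C9-H9 breaks, and H9 ends up on O6 as the new O6-H9 bond. C9 joins C8 through the new C8-C9 bond, and C8-O6 drops to a single bond. The hydrogen on C8, the other two hydrogens on C9 and all three amino groups keep their places. At the saddle point the reacting atoms C8, O6, H9 and C9 form a ring of four atoms.

The product, `NC(N)[CH2:9][CH:8](N)[OH:6]`, is one open chain of three carbons. C8 now bears a hydroxyl group, its amino group, its hydrogen and C9, and C9 is a methylene link between C8 and the carbon with the two amino groups.

Barriers from the separated molecules, in electronic energy, in the gas phase, on geometries optimised at B3LYP-D3(BJ)/def2-SVP. -5.9 kcal/mol: by so much this step's barrier moves from B3LYP/def2-SVP, 78.6 kcal/mol, to B3LYP-D3(BJ)/def2-SVP, 72.7 kcal/mol. Its class, 89 steps computed alike, has a median of -4.8 kcal/mol for that change, with eight of ten from -6.6 kcal/mol to -3.8 kcal/mol: this step lies inside that span. In eight of ten or more of these steps the class's median, added to the barrier at B3LYP/def2-SVP, gave the barrier at B3LYP-D3(BJ)/def2-SVP to within 1.8 kcal/mol: on a next step of the class computed alike allow for that much. For this step the sum is 73.8 kcal/mol and the barrier at B3LYP-D3(BJ)/def2-SVP 72.7 kcal/mol: 1.1 kcal/mol apart, within the allowance; without the median added the miss is 5.9 kcal/mol; this step is one of the 89 steps counted.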